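The forecaster could see the drawn structures, the list of bonds that change, and the method to be used. It could see none of the energies, none of the distances and nothing of the saddle point itself. What lay open to it was the starting ether `C[CH2:8][O:4][CH2:6]C#N`, an ethyl group and a cyanomethyl group joined through O4, and the two products, `C[CH:8]=[O+:4][CH:6]=C=[N-]` and `[H][H]`.

The drawn reaction is quickly read. C8 is the methylene carbon of the ethyl side and carries a methyl group. C6 is the carbon on the other side of O4 and carries the cyano group. C8-H8 breaks, C6-H6 breaks, and H8-H6 forms, so a molecule of hydrogen leaves from the two carbons that flank the oxygen. The reacting atoms H8, C8, O4, C6 and H6 make a ring of five. In the heavy product O4 is drawn with a positive formal charge and a double bond to C8, the bond from C6 to the cyano carbon becomes double, the carbon-nitrogen triple bond drops to a double bond, and the nitrogen at the end of the old cyano group is drawn with a negative formal charge.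

From this the forecaster reasoned toward the barrier as follows. It reasoned that the electrons left on the two carbons would have to be taken up by the ether skeleton, and that this would give a product with separated charges. The forecaster thought the cyano group would make this easier to bear than in a plain ether, since it would carry the negative charge. The forecaster held that giving up two strong bonds from carbon to hydrogen and separating charge with no surroundings to help should still cost a great deal of energy. It therefore expected a barrier of the kind it associated with thermal loss of hydrogen to give high-energy unsaturated products.

On the geometry, the forecaster argued that so costly a step should reach its saddle point late. It expected H8-H6 to be close to the length of free hydrogen there. It expected C8-H8 to be stretched past the point of being half broken.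

Now to the saddle point that the calculation finds. The two bonds to hydrogen start alike, with C8-H8 measuring 1.11 Å at the reactant end of the path and C6-H6 measuring 1.11 Å. At the top of the path the calculation gives lengths of 0.87 Å for H8-H6 and 1.86 Å for C6-H6 and 1.80 Å for C8-H8 at the transition state. For a yardstick on the new bond, the calculation gives H8-H6 measuring 0.76 Å at the product end of the path.

How much bonding is left in those stretched contacts is a question for bond orders, and here the bond orders are of Wiberg's kind, in the IAO basis and the charges are IAO charges, at B3LYP-D3(BJ)/def2-SVP. The calculation gives an H8-H6 bond order of 0.72 at the transition state, next to a C8-H8 bond order of 0.23 and a C6-H6 bond order of 0.22. Between the two bonds being given up, the bond order of C6-H6 at the transition state, 0.22, and that of C8-H8, 0.23, are about the same. The link from C8 to the oxygen is already responding, with a C8-O4 bond order of 1.25 at the transition state. Over the whole set, on average the three forming and breaking bonds stand at 75% of their change in bond order, and along the path the bonds change in one stage.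

The charges tell how the leaving pair looks. H8 goes from H8 with a charge of 0.10 e at the reactant end of the path to H8 with a charge of -0.03 e at the transition state. For the other hydrogen the calculation gives H6 with a charge of 0.14 e at the reactant end of the path and then H6 with a charge of 0.01 e at the transition state.

That leaves the cost. For the energies, the level is ωB97M-V/def2-TZVP//B3LYP-D3(BJ)/def2-SVP in the gas phase and the energies are given in electronic energy, unless something else is named; a barrier is counted from the minimum at the reactant end of the path. The calculation gives a barrier of 83.3 kcal/mol in electronic energy above the minimum at the reactant end of the path at ωB97M-V/def2-TZVP//B3LYP-D3(BJ)/def2-SVP in the gas phase. For the step as a whole it gives a reaction energy of 76.1 kcal/mol in electronic energy between the minima at the two ends of the path at ωB97M-V/def2-TZVP//B3LYP-D3(BJ)/def2-SVP in the gas phase.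

The guesses can now be taken one at a time. On the height of the climb, the blind forecast of 90.0 kcal/mol for the barrier in electronic energy above the minimum at the reactant end of the path at ωB97M-V/def2-TZVP//B3LYP-D3(BJ)/def2-SVP in the gas phase came out 6.7 kcal/mol too high. On where the saddle point lies along the path, the blind forecast that the transition state would be late holds: the transition state is late. On the new bond between the two hydrogens, the blind forecast of 0.92 Å for H8-H6 at the transition state came out 0.05 Å too long, which counts as a hit. On the bond from the ethyl carbon to its departing hydrogen, the forecast of 1.55 Å for C8-H8 came out 0.25 Å too short.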